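The single change between the two reactions lies in the alkyne partner: the difluoromethyl member starts from `C#CCC(F)F`, the fluoro member from `C#CCF`. The other partner, the cyclic nitrone `[O-:2][N+:8]1=[CH:9]CCC1`, is the same in both: a five-membered ring in which N8 carries a formal positive charge, O2 a formal negative one, and C9 is double-bonded to N8. As drawn, the difluoromethyl member reacts as `C1C[N+:8]([O-:2])=[CH:9]C1.FC(F)C[C:3]#[CH:4]>>FC(F)C[C:3]1=[CH:4][C@@H:9]2CCC[N:8]2[O:2]1`, and the fluoro member as `C1C[N+:8]([O-:2])=[CH:9]C1.FC[C:3]#[CH:4]>>FC[C:3]1=[CH:4][C@H:9]2CCC[N:8]2[O:2]1`. In each, C9-C4 and O2-C3 form in the same step, joining C4, the terminal alkyne carbon, to C9, and its neighbour C3 to O2. C9-N8 drops to a single bond, and C4-C3, a triple bond in the alkyne, is drawn as a double bond in the product. A new five-membered ring closes through C3, C4, C9, N8 and O2, fused to the old ring along C9-N8.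

The varied group stands on the methylene carbon joined to C3, an atom that takes up a new bond. One carbon lies between the group and C3, two between the group and C4. How high is the barrier in each member, and what does a change at that remove do to it? Do the forming bonds stand at different points at the transition state? Do the charges on the four atoms that take up new bonds differ? Where does the step end?

Here the level is ωB97M-V/def2-TZVP//B3LYP-D3(BJ)/def2-SVP in the gas phase, energies are told in electronic energy and a barrier is measured from the separated molecules, save where something else is named. The difluoromethyl member has a barrier of 9.9 kcal/mol in electronic energy above the separated molecules at ωB97M-V/def2-TZVP//B3LYP-D3(BJ)/def2-SVP in the gas phase for the difluoromethyl member. The fluoro member comes to a barrier of 8.9 kcal/mol in electronic energy above the separated molecules at ωB97M-V/def2-TZVP//B3LYP-D3(BJ)/def2-SVP in the gas phase for the fluoro member. Set side by side, the barrier in electronic energy above the separated molecules at ωB97M-V/def2-TZVP//B3LYP-D3(BJ)/def2-SVP in the gas phase of the fluoro member lies 1.1 kcal/mol below that of the difluoromethyl member.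

The transition states come next. The charges are IAO charges and the bond orders are of Wiberg's kind, in the IAO basis, at B3LYP-D3(BJ)/def2-SVP. The group stands closest to C3, and the first questions go to O2-C3, then to C9-C4, then to the charges on the atoms of both bonds. In the calculation, the two members are about the same in the mean share of their change in bond order that the two forming bonds have made, the charge on C9, the charge on O2, the charge on C4, the charge on C3 and the synchronicity, all at the transition state. As for the position on the path, the transition state is early in both members.

The end of the step is the product with its new ring. For the two members, the reaction energy in electronic energy between the separate, relaxed molecules of the two sides at ωB97M-V/def2-TZVP//B3LYP-D3(BJ)/def2-SVP in the gas phase for the difluoromethyl member, -52.8 kcal/mol, and that for the fluoro member, -52.5 kcal/mol, are about the same.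

How do the barriers look with the method that gave the geometries? The barrier in electronic energy above the separated molecules at B3LYP-D3(BJ)/def2-SVP in the gas phase for the difluoromethyl member, 4.0 kcal/mol, and that for the fluoro member, 4.3 kcal/mol, are about the same.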